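Two bonds have to be made and none broken outright in `F/[C:8](=[CH:2]\COC[CH:1]=[CH2:4])[CH:6]=[CH2:9]>>F[C:8]1=[CH:6][CH2:9][CH2:4][C@@H:1]2COC[C@H:2]21`: C2-C1 forms and C9-C4 forms. C2-C8 drops to a single bond, as do C6-C9 and C1-C4, and C8-C6 rises to a double bond. The chain through the oxygen links C2 to C1 as drawn, so the product carries a six-membered carbon ring fused to a five-membered ring that holds the oxygen, with the fluorine on C8.

As drawn, from left to right, this step is an intramolecular Diels-Alder reaction.

The saddle point and the minima on both sides were optimised at B3LYP-D3(BJ)/def2-SVP, and every other level here is a single point on those geometries. The saddle point is trans: the two rings meet at a reacting carbon-carbon bond, the two atoms on its carbons that lie in neither ring are on opposite sides of it, and the ring fusion is trans. How high does that saddle point stand, level by level? And how far apart do the levels put it?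

Begin where the geometry was found. The setting, unless another is named: electronic energy, B3LYP-D3(BJ)/def2-SVP, the gas phase, with a barrier measured from the reactant at its lowest located minimum. The calculation finds a 24.3 kcal/mol barrier above the reactant at its lowest located minimum, in electronic energy at B3LYP-D3(BJ)/def2-SVP in the gas phase. A first single point on the same structures brings a 28.9 kcal/mol barrier above the reactant at its lowest located minimum, in electronic energy at B3LYP/6-31G(d)//B3LYP-D3(BJ)/def2-SVP in the gas phase. A second comes to a 27.2 kcal/mol barrier above the reactant at its lowest located minimum, in electronic energy at ωB97X-D/def2-SVP//B3LYP-D3(BJ)/def2-SVP in the gas phase. The same functional on a second basis set yields a 29.1 kcal/mol barrier above the reactant at its lowest located minimum, in electronic energy at ωB97X-D/def2-TZVP//B3LYP-D3(BJ)/def2-SVP in the gas phase. The remaining level delivers a 28.0 kcal/mol barrier above the reactant at its lowest located minimum, in electronic energy at M06-2X/def2-TZVP//B3LYP-D3(BJ)/def2-SVP in the gas phase.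

Now the far end of the path, the product against the reactant. On the optimised structures the step ends with a reaction energy that comes to -32.7 kcal/mol between the reactant and the product, each at its lowest located minimum, in electronic energy at B3LYP-D3(BJ)/def2-SVP in the gas phase. The first single point brings a reaction energy that comes to -29.4 kcal/mol between the reactant and the product, each at its lowest located minimum, in electronic energy at B3LYP/6-31G(d)//B3LYP-D3(BJ)/def2-SVP in the gas phase. The second yields a reaction energy that comes to -41.5 kcal/mol between the reactant and the product, each at its lowest located minimum, in electronic energy at ωB97X-D/def2-SVP//B3LYP-D3(BJ)/def2-SVP in the gas phase. Its partner on the second basis set has a reaction energy that comes to -36.3 kcal/mol between the reactant and the product, each at its lowest located minimum, in electronic energy at ωB97X-D/def2-TZVP//B3LYP-D3(BJ)/def2-SVP in the gas phase. The remaining level delivers a reaction energy that comes to -33.3 kcal/mol between the reactant and the product, each at its lowest located minimum, in electronic energy at M06-2X/def2-TZVP//B3LYP-D3(BJ)/def2-SVP in the gas phase.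

How far does each single point stand from the barrier at the level of the geometry? Set against B3LYP-D3(BJ)/def2-SVP, B3LYP/6-31G(d)//B3LYP-D3(BJ)/def2-SVP raises the barrier, counted from the reactant at its lowest located minimum, by 4.6 kcal/mol; both barriers are in electronic energy in the gas phase. Next in the same order, set against B3LYP-D3(BJ)/def2-SVP, ωB97X-D/def2-SVP//B3LYP-D3(BJ)/def2-SVP raises the barrier, counted from the reactant at its lowest located minimum, by 2.9 kcal/mol; both barriers are in electronic energy in the gas phase. With the second basis set, set against B3LYP-D3(BJ)/def2-SVP, ωB97X-D/def2-TZVP//B3LYP-D3(BJ)/def2-SVP raises the barrier, counted from the reactant at its lowest located minimum, by 4.8 kcal/mol; both barriers are in electronic energy in the gas phase. And for the remaining level, set against B3LYP-D3(BJ)/def2-SVP, M06-2X/def2-TZVP//B3LYP-D3(BJ)/def2-SVP raises the barrier, counted from the reactant at its lowest located minimum, by 3.7 kcal/mol; both barriers are in electronic energy in the gas phase.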